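Look first at what sits on the reacting atoms. In the dipole `Fc1cccc([C:8]#[N+:7][O-:1])c1`, C8 carries the fluorophenyl ring, N7 stands in the middle and O1 is the free oxygen end. In the alkene `O=C[C:4](Cl)=[CH2:9]`, C4 bears both the chlorine and the aldehyde group, while C9 is a bare methylene end. Which bonds must be made? C8-C4 forms and O1-C9 forms, and the product `O=C[C@:4]1(Cl)[C:8](c2cccc(F)c2)=[N:7][O:1][CH2:9]1` holds a five-membered ring with a quaternary carbon at C4.

What would you expect from the drawings alone? A forecaster reasoned that the conjugated aldehyde should act as an acceptor and should keep the barrier down. It thought that the chlorine and the aldehyde on one carbon would make the approach of the aryl-bearing carbon costlier. For the reaction energy, the forecaster reasoned that trading pi bonds for two sigma bonds in a ring should release a great deal of energy. It expected the lost conjugation of the aldehyde with the alkene to take a part of that back.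

Now the numbers need a convention: barriers are counted from the separated molecules; unless something else is named they are given in electronic energy, in the gas phase, at ωB97M-V/def2-TZVP//B3LYP-D3(BJ)/def2-SVP. For this saddle point, a ring of five reacting atoms with the aldehyde carbonyl s-cis to the reacting double bond, the calculation finds a barrier in electronic energy above the separated molecules at ωB97M-V/def2-TZVP//B3LYP-D3(BJ)/def2-SVP in the gas phase that comes to 11.3 kcal/mol. On the height of the climb, the blind forecast of 12.0 kcal/mol for the barrier in electronic energy above the separated molecules at ωB97M-V/def2-TZVP//B3LYP-D3(BJ)/def2-SVP in the gas phase was 0.7 kcal/mol too high, which counts as a hit. The blind forecast of -45.0 kcal/mol for the reaction energy in electronic energy between the separate, relaxed molecules of the two sides at ωB97M-V/def2-TZVP//B3LYP-D3(BJ)/def2-SVP in the gas phase was 0.1 kcal/mol too low, which counts as a hit.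

Is that the only barrier you can quote for this saddle point? Walk through the kinds of energy. With the vibrational ground level counted in, going from electronic energy to electronic energy with zero-point energy at B3LYP-D3(BJ)/def2-SVP in the gas phase moves the barrier, counted from the separated molecules, by 0.7 kcal/mol, which counts as about the same. The enthalpy of activation is the difference in enthalpy between the transition state and the starting molecules, thermal terms included. Here going from electronic energy to enthalpy at B3LYP-D3(BJ)/def2-SVP in the gas phase moves the barrier, counted from the separated molecules, by 0.3 kcal/mol, which counts as about the same. The free energy is another matter, and you get a barrier in free energy (harmonic, 1 atm) above the separated molecules at ωB97M-V/def2-TZVP//B3LYP-D3(BJ)/def2-SVP in the gas phase that comes to 24.8 kcal/mol. Treat the low modes differently and going from electronic energy to free energy (low modes after Grimme, 1 atm) at B3LYP-D3(BJ)/def2-SVP in the gas phase raises the barrier, counted from the separated molecules, by 14.5 kcal/mol. Change the standard state as well, and the result is a barrier in free energy (low modes after Grimme, 1 M) above the separated molecules at ωB97M-V/def2-TZVP//B3LYP-D3(BJ)/def2-SVP in the gas phase that comes to 23.9 kcal/mol.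

What do other levels say on the same geometries? Side by side, with the saddle point and the minima on both sides kept as optimised at B3LYP-D3(BJ)/def2-SVP, the barrier in electronic energy above the separated molecules in the gas phase comes to 7.8 kcal/mol at B3LYP-D3(BJ)/def2-SVP, 10.5 kcal/mol at B3LYP-D3(BJ)/def2-TZVP, 7.8 kcal/mol at PBE0-D3(BJ)/def2-SVP and 11.3 kcal/mol at ωB97M-V/def2-TZVP. Against the geometry's own level, going from B3LYP-D3(BJ)/def2-SVP to B3LYP-D3(BJ)/def2-TZVP//B3LYP-D3(BJ)/def2-SVP, in electronic energy in the gas phase, raises the barrier, counted from the separated molecules, by 2.8 kcal/mol, whereas going from B3LYP-D3(BJ)/def2-SVP to PBE0-D3(BJ)/def2-SVP//B3LYP-D3(BJ)/def2-SVP, in electronic energy in the gas phase, moves the barrier, counted from the separated molecules, by 0.1 kcal/mol, which counts as about the same. Last come the media. For acetonitrile, going from the gas phase to the SMD (solvation model based on density) continuum model of acetonitrile at B3LYP-D3(BJ)/def2-SVP, in electronic energy, raises the barrier, counted from the separated molecules, by 1.4 kcal/mol. For toluene, going from the gas phase to the SMD (solvation model based on density) continuum model of toluene at B3LYP-D3(BJ)/def2-SVP, in electronic energy, raises the barrier, counted from the separated molecules, by 1.5 kcal/mol.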